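Take the reaction as drawn, and read the left side with care: `C[C:5]#[N+][CH-:3][C:4](C(=O)C(F)(F)F)=[C:2](C)[CH3:6]>>C/[CH:5]=N/[CH:3]=[C:4](/C(=O)C(F)(F)F)[C:2](C)=[CH2:6]`. C5 carries a methyl group and is triply bonded to a positively charged nitrogen. That nitrogen is bonded to C3, which bears one hydrogen and a formal negative charge. Next along the chain stands C4, which carries a carbonyl group with a trifluoromethyl group on it, and C4 is double-bonded to C2. C2 carries two methyl groups, and one of them is C6, with H6 among its hydrogens. The step drawn here, read from left to right, is a [1,6] shift of hydrogen from a methyl group, cis to the dipole on the far carbon of the vinyl group, to the nitrile carbon of a C-vinyl nitrile ylide, giving a 2-azatriene.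

What has to change? H6-C6 breaks and H6-C5 forms. Between those two carbons you can trace C2, C4, C3 and the nitrogen, and the drawing rearranges that stretch as well: C6-C2 rises to a double bond, C4-C3 rises to a double bond, C2-C4 drops to a single bond, and the triple bond between C5 and the nitrogen drops to a double bond. Now your questions. How many stages does the path have? Where does H6 stand at the saddle point? What charge does it carry as it moves? How high is the barrier, and where does the step end?

Start with the path: the path has a single stage. You begin with H6-C6 measuring 1.11 Å at the reactant end of the path. The saddle point, with a single imaginary frequency of 909i cm-1, has H6-C5 at 1.48 Å and H6-C6 at 1.28 Å at the transition state. The path ends with H6-C5 measuring 1.11 Å at the product end of the path.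

How far has each bond come? Bond orders are Wiberg bond orders in the IAO basis and charges are IAO charges, at B3LYP-D3(BJ)/def2-SVP. H6-C5 has made 38% of its change in bond order at the transition state, and H6-C6 has made 39% of its change in bond order. At the transition state, H6-C6 and H6-C5 are about equally far along. Where does that place the saddle point between reactant and product? The transition state is early. And the chain between the two carbons? The saddle point has a C6-C2 bond order of 1.27 at the transition state, a C4-C3 bond order of 1.22 and a C2-C4 bond order of 1.39.

What about the travelling hydrogen? You find a charge of 0.14 e on H6 at the reactant end of the path and a charge of 0.13 e on H6 at the transition state. On the receiving carbon, you find a charge of -0.03 e on C5 at the reactant end of the path and a charge of 0.04 e on C5 at the transition state.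

Now the climb. Unless the sentence names something else, read every energy as enthalpy at PBE0-D3(BJ)/def2-TZVP on geometries from B3LYP-D3(BJ)/def2-SVP in the gas phase and every barrier as measured from the minimum at the reactant end of the path. The calculation gives a 3.9 kcal/mol barrier above the minimum at the reactant end of the path, in enthalpy at PBE0-D3(BJ)/def2-TZVP//B3LYP-D3(BJ)/def2-SVP in the gas phase. And where does the step end? The step closes with a -24.4 kcal/mol reaction energy between the minima at the two ends of the path, in enthalpy at PBE0-D3(BJ)/def2-TZVP//B3LYP-D3(BJ)/def2-SVP in the gas phase.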